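The forecaster thought first of what each molecule would bring to the step. The drawing is `COC/[CH:7]=[CH:8]/[CH:1]=[CH2:3].O=C[C:2](F)=[CH2:6]>>COC[C@H:7]1[CH:8]=[CH:1][CH2:3][C@@:2](F)(C=O)[CH2:6]1`. The step drawn here, read from left to right, is a Diels-Alder reaction. Partner A is `[CH2:3]=[CH:1]/[CH:8]=[CH:7]/COC`, which bears C1, C3, C7 and C8, and partner B is `[CH2:6]=[C:2](F)C=O`, which bears C2 and C6.

Partner A carries a methoxymethyl group on C7, at one end of its chain of four carbons, and C3 at the other end is a methylene end. Partner B carries a fluorine atom and a formyl group on C2, while C6 is a methylene end. Two bonds form, C3-C2 and C7-C6, and a ring of six carbon atoms closes. C1-C8 rises to a double bond, and C3-C1, C8-C7 and C2-C6 each drop to a single bond.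

How hard should the step be? The forecaster reasoned that the aldehyde and the fluorine would activate partner B. It thought that the alkyl substituent at C7 would make partner A mildly electron-rich. It concluded that the step should run with normal electron demand. The forecaster argued that the aldehyde should keep the barrier down.

Where should the two new bonds stand at the transition state? The forecaster expected them to differ in length. C7-C6 should be the shorter one since C6 should carry the larger frontier orbital coefficient of partner B and should be the less encumbered end. C3-C2 should be the longer one and should lag since C2 was thought to be less electrophilic and more encumbered by the fluorine and the aldehyde.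

How far along the path should the transition state lie? The forecaster pictured an early one with both new bonds still distant from their final lengths.

The calculation can now take up these questions in turn, beginning with the height of the barrier. Unless the sentence names something else, read every energy as electronic energy at ωB97M-V/def2-TZVP on geometries from B3LYP-D3(BJ)/def2-SVP in the gas phase and every barrier as measured from the separated molecules. The optimised structures on their own come with an 8.6 kcal/mol barrier at B3LYP-D3(BJ)/def2-SVP in the gas phase, in electronic energy, above the separated molecules. That figure can be split between the two partners and their contact. The 19.9 kcal/mol of electronic energy to distort partner A, the 8.7 kcal/mol of electronic energy to distort partner B and the electronic interaction energy of -20.0 kcal/mol between them add up to the barrier of 8.6 kcal/mol in electronic energy above the separated molecules at B3LYP-D3(BJ)/def2-SVP in the gas phase. The electronic distortion energy of partner B at B3LYP-D3(BJ)/def2-SVP in the gas phase, 8.7 kcal/mol, is smaller than that of partner A, 19.9 kcal/mol. The barrier to carry forward is a 16.3 kcal/mol barrier at ωB97M-V/def2-TZVP//B3LYP-D3(BJ)/def2-SVP in the gas phase, in electronic energy, above the separated molecules. The blind forecast of 17.5 kcal/mol for the barrier in electronic energy above the separated molecules at ωB97M-V/def2-TZVP//B3LYP-D3(BJ)/def2-SVP in the gas phase lies 1.2 kcal/mol over the calculated value and counts as a hit. Past the transition state the path runs on to the product, with a reaction energy of -49.7 kcal/mol at ωB97M-V/def2-TZVP//B3LYP-D3(BJ)/def2-SVP in the gas phase, in electronic energy, between the separate, relaxed molecules of the two sides.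

The next question is the geometry of the two new bonds. In the optimised transition state one finds C7-C6 measuring 2.06 Å at the transition state. The forecast of 2.15 Å for C7-C6 is 0.09 Å longer than the calculated value and counts as a hit. The other new bond comes out with C3-C2 measuring 2.49 Å. The forecast of 2.50 Å for C3-C2 is 0.01 Å longer than the calculated value and counts as a hit. As a yardstick for both, the calculation has C7-C6 measuring 1.54 Å at the product end of the path and C3-C2 measuring 1.55 Å.

What passes between the two partners on the way up? By bond order is meant the Wiberg bond order in the IAO basis, by charge the IAO charge, at B3LYP-D3(BJ)/def2-SVP. Among the frontier orbitals, the gap from the HOMO of partner B to the LUMO of partner A at B3LYP-D3(BJ)/def2-SVP, 6.7 eV, is larger than the gap from the HOMO of partner A to the LUMO of partner B at B3LYP-D3(BJ)/def2-SVP, 4.1 eV. Some charge moves as well: partner A has given up 0.12 e of charge at the transition state, and partner B has taken up 0.12 e of charge at the transition state.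

How far has the bonding come, then? The vibration that leads across the barrier is the place to begin: the transition state carries a single imaginary frequency of 445i cm-1. The path has a single stage. C7-C6 makes up 68% of the stretching of the two forming bonds in the imaginary mode, and C3-C2 makes up 32% of the stretching of the two forming bonds in the imaginary mode. Inside the chain of four carbons of partner A the calculation has a bond order of 1.37 for C1-C8 at the transition state, a bond order of 1.57 for C3-C1 and a bond order of 1.41 for C8-C7. The old double bond of partner B shows a bond order of 1.41 for C2-C6. The new bonds show a bond order of 0.45 for C7-C6 and a bond order of 0.22 for C3-C2. C7-C6 has made 46% of its change in bond order, and C3-C2 has made 23% of its change in bond order. The two forming bonds have made 34% of their change in bond order on average. The blind forecast that the transition state would be early holds: the saddle point is early.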